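`COC(OC)[CH2:9][CH2:5][S@:6](C)=[O:4]`

The bonds that have to be made and broken run between the named atoms H9, O4, S6, C5 and C9 of `COC(OC)[CH2:9][CH2:5][S@:6](C)=[O:4]>>COC(OC)[CH:9]=[CH2:5].C[S:6][OH:4]`. As drawn, from left to right, this step is a sulfoxide syn elimination.

The left side is a single open-chain molecule, a methyl sulfoxide. Its sulfur, S6, is a stereocentre and bears three groups as drawn: a methyl group, the oxygen O4 and the methylene carbon C5. C5 is joined to C9, a second methylene carbon, and one of the two hydrogens on C9 is the named H9. C9 is in turn joined to an unlabelled acetal carbon, which bears two methoxy groups and one hydrogen. The methyl group on S6 and the two methoxy groups carry no labels, and none of their bonds changes. In the reactant, the path from O4 to H9 runs through S6, C5 and C9.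

Two bonds break in this step: H9-C9 and C5-S6. One bond forms, H9-O4, which places the hydrogen from C9 on the sulfoxide oxygen. C9-C5 rises to a double bond, and S6-O4 drops to a single bond. Two molecules stand on the right side. One is the alkene `[CH2:5]=[CH:9]C(OC)OC`, in which C5 is a terminal methylene carbon and C9 bears one hydrogen and the acetal carbon. The other is methanesulfenic acid, `C[S:6][OH:4]`, in which S6 bears the methyl group and O4, and O4 bears the former H9.

Electronic energies in the gas phase, barriers from the reactant at its lowest located minimum; both levels on geometries from B3LYP-D3(BJ)/def2-SVP. At B3LYP/def2-SVP this step's barrier is 22.9 kcal/mol, at B3LYP-D3(BJ)/def2-SVP 22.4 kcal/mol: a move by -0.5 kcal/mol. Over 48 steps of the class, computed alike, that change has a median of +0.7 kcal/mol; its middle eight tenths run from -0.3 kcal/mol to +1.4 kcal/mol: this step lies under the lower end of that span. What to allow for on a next step of this class computed alike: 1.0 kcal/mol around the barrier at B3LYP/def2-SVP with the class's median added, as in eight of ten or more of these steps. For this step the sum did not come within the allowance: 23.6 kcal/mol, 1.2 kcal/mol from its barrier at B3LYP-D3(BJ)/def2-SVP; with nothing added the two barriers lie 0.5 kcal/mol apart; this step is one of the 48 steps counted. B3LYP-D3(BJ)/def2-SVP puts this step's barrier too low: on the same geometries ωB97M-V/def2-TZVP gives 34.5 kcal/mol.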